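The ring in which the bonds change has five atoms, and the drawing names them: `N#C[C:5]#[N+:6][O-:3].CCN(C)[C:4]#[N:9]>>CCN(C)[c:4]1[o:3][n:6][c:5](C#N)[n:9]1`. In the first molecule O3 is bonded to N6 and N6 to C5; O3 bears a negative and N6 a positive formal charge, and C5 carries the cyano group. In the second molecule C4 is triple-bonded to N9 and carries the nitrogen with the ethyl and methyl groups. As drawn, from left to right, this step is a 1,3-dipolar cycloaddition of a nitrile oxide to a cyano group. C5-N9 and O3-C4 are the two new bonds, and with them O3, N6, C5, N9 and C4 stand in one ring in the product. C5-N6 and N9-C4, drawn as triple bonds on the left, are ring bonds on the right.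

How high is the saddle point between these two sides? And which number does the word barrier stand for, once the kind of energy or the level of theory is exchanged? As the reference for all that comes, here the level is ωB97M-V/def2-TZVP//B3LYP-D3(BJ)/def2-SVP in the gas phase, energies are told in electronic energy and a barrier is measured from the separated molecules, save where something else is named. The calculation gives a barrier of 12.3 kcal/mol above the separated molecules, in electronic energy at ωB97M-V/def2-TZVP//B3LYP-D3(BJ)/def2-SVP in the gas phase.

Consider the kind of energy, one term at a time. The opening term is zero-point energy, and the step then has a barrier of 12.2 kcal/mol above the separated molecules, in electronic energy with zero-point energy at ωB97M-V/def2-TZVP//B3LYP-D3(BJ)/def2-SVP in the gas phase. At B3LYP-D3(BJ)/def2-SVP in the gas phase, electronic energy with zero-point energy in place of electronic energy moves the barrier, counted from the separated molecules, by 0.1 kcal/mol: the two values count as about the same. Enthalpy is the next kind, and it brings a barrier of 11.9 kcal/mol above the separated molecules, in enthalpy at ωB97M-V/def2-TZVP//B3LYP-D3(BJ)/def2-SVP in the gas phase. At B3LYP-D3(BJ)/def2-SVP in the gas phase, enthalpy in place of electronic energy moves the barrier, counted from the separated molecules, by 0.4 kcal/mol: the two values count as about the same.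

What happens to the number with free energy? This kind of energy places the saddle point at a barrier of 22.1 kcal/mol above the separated molecules, in free energy (harmonic, 1 atm) at ωB97M-V/def2-TZVP//B3LYP-D3(BJ)/def2-SVP in the gas phase. At B3LYP-D3(BJ)/def2-SVP in the gas phase, free energy (harmonic, 1 atm) in place of electronic energy raises the barrier, counted from the separated molecules, by 9.8 kcal/mol. The treatment of the low modes is a further choice, and it yields a barrier of 23.3 kcal/mol above the separated molecules, in free energy (low modes after Grimme, 1 atm) at ωB97M-V/def2-TZVP//B3LYP-D3(BJ)/def2-SVP in the gas phase.

For dissolved molecules, the standard state of a free energy is the fixed reference concentration to which every species is referred. With that reference, the harmonic treatment shows a barrier of 20.2 kcal/mol above the separated molecules, in free energy (harmonic, 1 M) at ωB97M-V/def2-TZVP//B3LYP-D3(BJ)/def2-SVP in the gas phase. The low-mode treatment on the same reference has a barrier of 21.4 kcal/mol above the separated molecules, in free energy (low modes after Grimme, 1 M) at ωB97M-V/def2-TZVP//B3LYP-D3(BJ)/def2-SVP in the gas phase.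

The level of theory is the remaining choice here, with the optimised structures held as they are. What does each functional and basis set make of the same saddle point? Side by side, the barrier in electronic energy above the separated molecules in the gas phase, always with the saddle point and the minima on both sides as optimised at B3LYP-D3(BJ)/def2-SVP, comes to 9.5 kcal/mol at B3LYP-D3(BJ)/def2-SVP, 8.3 kcal/mol at B3LYP-D3(BJ)/6-31G(d), 11.5 kcal/mol at PBE0-D3(BJ)/def2-TZVP, 13.5 kcal/mol at ωB97X-D/6-311+G(d,p) and 12.3 kcal/mol at ωB97M-V/def2-TZVP. Against the level of the geometries, going from B3LYP-D3(BJ)/def2-SVP to B3LYP-D3(BJ)/6-31G(d)//B3LYP-D3(BJ)/def2-SVP, in electronic energy in the gas phase, lowers the barrier, counted from the separated molecules, by 1.2 kcal/mol. In the same comparison, going from B3LYP-D3(BJ)/def2-SVP to PBE0-D3(BJ)/def2-TZVP//B3LYP-D3(BJ)/def2-SVP, in electronic energy in the gas phase, raises the barrier, counted from the separated molecules, by 2.0 kcal/mol. The third comparison is this one: going from B3LYP-D3(BJ)/def2-SVP to ωB97X-D/6-311+G(d,p)//B3LYP-D3(BJ)/def2-SVP, in electronic energy in the gas phase, raises the barrier, counted from the separated molecules, by 4.0 kcal/mol.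

Where does the step lead, once the new ring stands?

The calculation finds a -54.5 kcal/mol reaction energy between the minima at the two ends of the path, in electronic energy at B3LYP-D3(BJ)/def2-SVP in the gas phase. The step shows a -64.2 kcal/mol reaction energy between the minima at the two ends of the path, in electronic energy at ωB97M-V/def2-TZVP//B3LYP-D3(BJ)/def2-SVP in the gas phase.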